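Two bonds must break in `O=[N+]([O-])[C:3]1=[CH:6][C@H:4]2CC[C@@H:7]1[C:9]2=[O:2]>>[O+:2]#[C-:9].O=[N+]([O-])[C:3]1=[CH:7]CC[CH:4]=[CH:6]1`: C4-C9 and C7-C9. As drawn, from left to right, this step is a cheletropic loss of carbon monoxide from a cyclic ketone to a diene. The reactant, `[O:2]=[C:9]1[C@H:7]2CC[C@@H:4]1[CH:6]=[C:3]2[N+](=O)[O-]`, is a bridged bicyclic ketone. Its six-membered carbocycle runs through C3, C6, C4, two methylene carbons and C7, and the carbonyl carbon C9 spans C4 and C7 as a one-atom bridge, closing two five-membered rings. Beyond these two ring bonds, C9 is joined to O2 by a double bond as drawn. C4 and C7 are the two bridgehead carbons; each carries one hydrogen and one methylene carbon, and both are stereocentres as drawn. C3 and C6 share the one carbon-carbon double bond of the reactant. C3 carries the nitro group, attached through nitrogen, with a formal positive charge on nitrogen and a formal negative charge on one oxygen, and it is also bonded to C7. C6 carries one hydrogen and is bonded to C4. With C4-C9 and C7-C9 broken, C9 and O2 leave as one molecule, `[C-:9]#[O+:2]`, in which C9-O2 is drawn as a triple bond, with a formal negative charge on C9 and a formal positive charge on O2. The six remaining ring carbons make up `O=[N+]([O-])[C:3]1=[CH:7]CC[CH:4]=[CH:6]1`, a monocyclic ring: C4-C6 rises to a double bond, C3-C7 rises to a double bond, and C6-C3 drops to a single bond. C3 keeps the nitro group, while C4 and C7 each bear one hydrogen and are stereocentres no longer. Counted from the reactant at its lowest located minimum; in this class one molecule passes through the saddle point; all at B3LYP-D3(BJ)/def2-SVP in the gas phase, the geometries and harmonic frequencies too. Vibrations keep half a quantum each even at absolute zero: the zero-point energy; its change on the way to the saddle point goes into the barrier. In electronic energy 30.1 kcal/mol, with zero-point energy 27.7 kcal/mol: this reaction's correction comes to -2.4 kcal/mol. 383 reactions of the class are counted: their median correction is -2.5 kcal/mol, and four of five run from -2.8 kcal/mol to -2.3 kcal/mol. For a further reaction of the class: its electronic barrier less 2.5 kcal/mol, margin 0.3 kcal/mol: enough in at least four of five counted reactions. For this reaction the median correction gives 27.6 kcal/mol, the computed barrier 27.7 kcal/mol: a gap of 0.1 kcal/mol, inside the margin.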